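The isopropyl member: `CC(C)[C:7]([C:1]1=[C:9]([CH3:8])CCC1)=[O:6]>>CC(C)/[C:7](=[C:1]1\CCC[C:9]1=[CH2:8])[OH:6]`. The 3,5-difluorophenyl member: `Fc1cc(F)cc([C:7]([C:1]2=[C:9]([CH3:8])CCC2)=[O:6])c1>>Fc1cc(F)cc(/[C:7](=[C:1]2\CCC[C:9]2=[CH2:8])[OH:6])c1`.

Read from left to right, both reactions drawn here are of one class: each is a [1,5] sigmatropic shift of hydrogen from a methyl group, cis to the carbonyl group, to the oxygen of an enone or enal, giving a dienol.

What stays the same in both reactions is the reacting core. Each reactant is a ketone built on a five-membered carbocycle whose ring double bond joins C1 and C9. C9 carries the methyl carbon C8, and C1 carries the carbonyl carbon C7, which is double-bonded to O6. In both reactions H8 passes from C8 to O6: H8-O6 forms and H8-C8 breaks. In the same step, C8-C9 rises to a double bond, C1-C7 rises to a double bond, C9-C1 drops to a single bond and C7-O6 drops to a single bond. Each product keeps the five-membered ring, which now bears two exocyclic double bonds on neighbouring ring atoms: one from C9 to the methylene end C8, the other from C1 to C7. C7 also carries the hydroxyl group made up of O6 and the former H8.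

The one group that is changed stands on C7. In the isopropyl member it is a branched alkyl group, joined through its central carbon. In the 3,5-difluorophenyl member it is a benzene ring, joined through a ring carbon, with two fluorine atoms, each separated from that carbon by one further ring carbon. This group therefore sits on an atom that forms and breaks no bond as drawn, though two bonds of that atom change order, and that atom stands next to O6, which receives H8. The bond between the group and C7 is present unchanged on both sides of each reaction.

The numbers compared are barriers at B3LYP-D3(BJ)/def2-SVP in the gas phase; no structure is optimised anew for the other kind of energy: geometries and harmonic frequencies are those of B3LYP-D3(BJ)/def2-SVP; both members' barriers are counted from the reactant at its lowest located minimum; a gap is called only where it is larger than 1.0 kcal/mol; the zero-point-corrected energy is the electronic energy plus the zero-point energy of the harmonic vibrations.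

In electronic energy the calculation gives 29.2 kcal/mol for the isopropyl member and 28.0 kcal/mol for the 3,5-difluorophenyl member: the 3,5-difluorophenyl member has the lower barrier, by 1.2 kcal/mol.

The isopropyl member's barrier stands at 26.5 kcal/mol and the 3,5-difluorophenyl member's at 25.2 kcal/mol in the zero-point-corrected energy; the 3,5-difluorophenyl member's is the lower by 1.3 kcal/mol.

The barriers move by -2.7 kcal/mol for the isopropyl member and by -2.8 kcal/mol for the 3,5-difluorophenyl member between electronic energy and the zero-point-corrected energy: the gap (the 3,5-difluorophenyl member's barrier less the isopropyl member's) goes from -1.2 kcal/mol to -1.3 kcal/mol and so moves by 0.1 kcal/mol.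

For the 93 pairs counted in this class, which 86 reactions make up, a single barrier moves by a median of 2.6 kcal/mol, the gap of a pair by a median of 0.1 kcal/mol, signs left aside; eight of ten gaps stay within 0.1 kcal/mol; of the 36 pairs whose gap is called in electronic energy, the order in the zero-point-corrected energy is the same in 34, the reverse in none and too close to call in 2; this pair is among those counted.

Where a further pair of the class comes in, carry the gap over from electronic energy to the zero-point-corrected energy unchanged and allow 0.1 kcal/mol, which covers eight cases of ten; a barrier by itself moves by 2.6 kcal/mol in the median, at least twice as far as a gap (0.1 kcal/mol); these numbers are on the change of the kind of energy alone, not on how true the harmonic treatment is.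

With 0.1 kcal/mol, the move of this pair's gap lies within the allowance of 0.1 kcal/mol; and the order stands: the lower barrier is the 3,5-difluorophenyl member's in electronic energy and in the zero-point-corrected energy.

How often such an estimate holds was counted on some computed cases of the class; for further cases it may hold less often.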